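`Fc1ccc([C@@:5]23O[C@@H:7]([CH:9]=[CH:8]2)[C:1](C(F)(F)F)=[C:6]3C(F)(F)F)cc1>>Fc1ccc(-[c:5]2o[cH:7][c:1](C(F)(F)F)[c:6]2C(F)(F)F)cc1.[CH:8]#[CH:9]`

`FC(F)[C@@:5]12O[C@@H:7]([CH:9]=[CH:8]1)[C:1](C(F)(F)F)=[C:6]2C(F)(F)F>>FC(F)[c:5]1o[cH:7][c:1](C(F)(F)F)[c:6]1C(F)(F)F.[CH:8]#[CH:9]`

Read from left to right, both reactions drawn here are of one class: each is a retro-Diels-Alder loss of an alkyne from a 7-oxanorbornadiene to a furan.

The 4-fluorophenyl member and the difluoromethyl member share one core: a six-membered carbon ring spanned by a single oxygen bridge. That bridge joins C5 and C7. C5 is also bonded to C6 and C8, and C7 to C1, C9 and a hydrogen. The ring holds two double bonds. C1-C6 carries a trifluoromethyl group on each of its carbons, and C8-C9 carries only hydrogens.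

Both reactions make the same bond changes. Two bonds break, C5-C8 and C7-C9, and no new bond forms between atoms that were apart. C8 and C9 leave the ring as a pair, and C8-C9 rises to a triple bond. In the part that stays, C5-C6 and C1-C7 each rise to a double bond, and C1-C6 drops to a single bond. The oxygen remains bonded to C5 and C7, now in a five-membered ring.

The one group that is changed sits directly on C5, an atom that loses a bond. It is a 4-fluorophenyl ring in the 4-fluorophenyl member and a difluoromethyl group in the difluoromethyl member, and it stays on C5 in the product. The products are acetylene, identical for both members, and a furan with trifluoromethyl groups on C1 and C6, a hydrogen on C7 and the varied group on C5.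

The two barriers have the same kind of zero: the reactant at its lowest located minimum; two barriers that lie 1.0 kcal/mol or less apart count as too close to call; each structure is the one optimised at B3LYP-D3(BJ)/def2-SVP, whatever the level of its energy; the barriers are given in electronic energy, in the gas phase.

The 4-fluorophenyl member's barrier stands at 33.9 kcal/mol and the difluoromethyl member's at 37.0 kcal/mol at B3LYP-D3(BJ)/def2-SVP; between the two lies a gap of 3.1 kcal/mol, the 4-fluorophenyl member being the lower.

At ωB97M-V/def2-TZVP the barrier is 39.7 kcal/mol for the 4-fluorophenyl member and 42.2 kcal/mol for the difluoromethyl member, a gap of 2.5 kcal/mol with the 4-fluorophenyl member as the lower.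

Set against B3LYP-D3(BJ)/def2-SVP, ωB97M-V/def2-TZVP moves the 4-fluorophenyl member's barrier by +5.8 kcal/mol and the difluoromethyl member's by +5.2 kcal/mol: the gap (the difluoromethyl member's barrier less the 4-fluorophenyl member's) goes from +3.1 kcal/mol to +2.5 kcal/mol and so moves by 0.6 kcal/mol.

Taking the counted pairs of the class together, 202 pairs of 157 reactions, a gap moves by 0.4 kcal/mol in the median where a barrier moves by 5.6 kcal/mol (sizes alone), and by 0.9 kcal/mol or less in eight pairs of ten; the order that is called at B3LYP-D3(BJ)/def2-SVP, in 95 pairs, stands at ωB97M-V/def2-TZVP in 73, is turned round in none and is too close to call in 22; this pair is among those counted.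

Where a further pair of the class comes in, the gap at B3LYP-D3(BJ)/def2-SVP carries over to ωB97M-V/def2-TZVP as it is, within 0.9 kcal/mol in eight cases of ten; a barrier by itself moves by 5.6 kcal/mol in the median, at least twice as far as a gap (0.4 kcal/mol); none of these numbers says how accurate either level is.

Worked on this pair: a move of 0.6 kcal/mol, within the allowance of 0.9 kcal/mol; and the order stands: the lower barrier is the 4-fluorophenyl member's at B3LYP-D3(BJ)/def2-SVP and at ωB97M-V/def2-TZVP.

How often such an estimate holds was counted on some computed cases of the class; for further cases it may hold less often.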